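Which bonds have to be made and broken in the step `CC(C)(N[C:7](C)([OH:6])[CH3:9])[CH:5]=[O:2]>>CC(C)(N[C:7](C)=[O:6])[CH:5]([OH:2])[CH3:9]`, and what is its barrier when read against its class?

The bonds that change in this step: a carbon-carbon bond forms, a hydrogen-oxygen bond forms, a carbon-carbon bond breaks, a hydrogen-oxygen bond breaks, a carbon-oxygen single bond becomes a double bond and a carbon-oxygen double bond becomes a single bond; the members of its class, steps that start from one molecule, drawn from two public data sets and recomputed here, share this pattern. Of a structure only the changing bonds, and which of them have an atom in common, decide on membership; 10 non-hydrogen atoms is the largest member's size.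

C9-C5 and O2-H6 have to be made; C7-C9 and O6-H6 have to be broken. The reactant is a neutral open-chain molecule built around one nitrogen, which bears one hydrogen and links two carbons that carry no hydrogen. One of these is C7. It holds the nitrogen, the hydroxyl oxygen O6 with its hydrogen H6, the methyl carbon C9 and a second methyl group. The other carries two methyl groups and the aldehyde carbon C5, which bears one hydrogen and is doubly bonded to O2. C7 and C5 stand three bonds apart, through the nitrogen and this second carbon.

The methyl group of C9, with its three hydrogens, leaves C7 and becomes bonded to the aldehyde carbon C5. H6 leaves O6 and becomes bonded to O2. C7-O6 rises to a double bond, and C5-O2 drops to a single bond. At the saddle point the reacting atoms C7, C9, C5, O2, H6 and O6 form a ring of six atoms.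

What is new in the neutral product is an amide carbonyl group at C7, which now bears O6 as its carbonyl oxygen, and a secondary alcohol carbon at C5, which now bears the hydroxyl group of O2 and the former H6 and the methyl group of C9.

Both barriers are electronic energies in the gas phase, counted from the minimum at the reactant end of the path, on geometries from B3LYP-D3(BJ)/def2-SVP. -1.8 kcal/mol: by so much this step's barrier moves from B3LYP/def2-SVP, 55.1 kcal/mol, to B3LYP-D3(BJ)/def2-SVP, 53.3 kcal/mol. Over 178 steps of the class, computed alike, that change has a median of -0.9 kcal/mol; its middle eight tenths run from -1.9 kcal/mol to 0.0 kcal/mol: this step lies inside that span. A median move of -0.9 kcal/mol is less than the scatter around it: the allowance counts for more than the median; for a next step computed alike expect the barrier at B3LYP-D3(BJ)/def2-SVP within 1.0 kcal/mol of its barrier at B3LYP/def2-SVP plus the class's median: in the class itself that held for eight of ten or more of the steps. Left as it stands, this step's 55.1 kcal/mol at B3LYP/def2-SVP lies 1.8 kcal/mol from its barrier at B3LYP-D3(BJ)/def2-SVP; adding the median gives 54.2 kcal/mol and leaves 0.9 kcal/mol: within the allowance. This step is itself among the 178 steps counted.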